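Question: which bonds change in this step, what barrier does it have in each of two kinds of calculation, where does it stand among the steps of its class, and what allowance serves for a next step of that class?

Drawn as `C=[C:4](O)[N:9](C)N[CH:3]=[O:2]>>C=[C:4](O)[O:2][CH:3]1N[N:9]1C`, the step starts from a molecule with a methyl group on N9, a hydroxyl group and a methylene end on C4, and one hydrogen on C3, which carries O2 by a double bond. By its class are meant the steps of two public data sets, computed anew, that share its pattern of bonds formed, broken and changed in order between the same elements.

The reactant is a chain of two nitrogens with a carbon group at each end. Besides its methyl group, N9 is bonded to C4 and to the second nitrogen, which bears one hydrogen. That second nitrogen carries the formyl group, made up of C3 and O2. On the other side N9 stands on C4, the carbon of an enol: its double bond runs to the methylene end, and its hydroxyl group sits on the same carbon. One molecule goes in and one comes out, and every hydrogen stays on its atom as drawn.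

N9-C4 breaks, which takes the enol carbon off the nitrogen chain. Two bonds form, N9-C3 and C4-O2. C3-O2 drops to a single bond. At the saddle point the reacting atoms C4, N9, C3 and O2 form a ring of four atoms.

New in the product is a ring of three atoms: C3, N9 and the nitrogen that bears hydrogen, joined to N9 by the bond already present in the reactant. O2 now links C3 to C4, and C4 bears two oxygens, O2 and its hydroxyl group.

Gas phase, electronic energies, barriers from the minimum at the reactant end of the path; the geometries come from B3LYP-D3(BJ)/def2-SVP. At B3LYP/def2-SVP this step's barrier is 91.1 kcal/mol, at B3LYP-D3(BJ)/def2-SVP 91.3 kcal/mol: a move by +0.2 kcal/mol. In its class, 96 steps computed alike, the same change comes to -0.3 kcal/mol in the median and to between -1.0 kcal/mol and +0.2 kcal/mol in eight of ten: this step lies at the upper edge of that span. Between B3LYP/def2-SVP and B3LYP-D3(BJ)/def2-SVP the class's median move is small, -0.3 kcal/mol: on a next step of this class computed alike it is the allowance that counts: 0.7 kcal/mol around the barrier at B3LYP/def2-SVP with the median added, as in eight of ten or more of these steps. On this step itself 91.1 kcal/mol with the median added gives 90.8 kcal/mol, 0.5 kcal/mol from the 91.3 kcal/mol at B3LYP-D3(BJ)/def2-SVP: within that allowance; taken as it is, the barrier at B3LYP/def2-SVP misses that at B3LYP-D3(BJ)/def2-SVP by 0.2 kcal/mol; this step is one of the 96 steps counted.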